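`COC(=O)C[C:6]#[N+:9][S-:5].CO/[CH:3]=[CH:7]/C`

The bonds to account for here are C6-C3, S5-C7, C6-N9 and C3-C7, and they belong to the reaction `COC(=O)C[C:6]#[N+:9][S-:5].CO/[CH:3]=[CH:7]/C>>COC(=O)C[C:6]1=[N:9][S:5][C@@H:7](C)[C@@H:3]1OC`. As drawn, from left to right, this step is a 1,3-dipolar cycloaddition of a nitrile sulfide to an alkene.

The nitrile sulfide `COC(=O)C[C:6]#[N+:9][S-:5]` carries its reacting part as a chain of three atoms: C6, N9 and S5. C6 is joined to N9 by a triple bond. N9 bears a formal positive charge, and S5, the end of the chain, bears a formal negative charge. N9 and S5 carry no further groups. On its other side C6 carries a methylene group, and that methylene group is bonded to the carbonyl carbon of a methyl ester.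

The alkene `C/[CH:7]=[CH:3]/OC` has its double bond between C3 and C7. C3 bears a methoxy group, attached through its oxygen, and one hydrogen. C7 bears a methyl group and one hydrogen. As drawn, the methoxy group and the methyl group stand trans across C3-C7.

The two molecules are joined at both ends of the three-atom chain. C6 bonds to C3, the carbon with the methoxy group, and S5 bonds to C7, the carbon with the methyl group. Two bonds form, C6-C3 and S5-C7, and no bond of the drawing breaks. C3-C7 drops to a single bond. C6-N9, a triple bond in the nitrile sulfide, stands as a double bond in the product. The bond between N9 and S5 remains in place, and the drawn product carries no formal charge on either atom.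

The product `COC(=O)C[C:6]1=[N:9][S:5][C@@H:7](C)[C@@H:3]1OC` holds a ring of five atoms, with C6, N9, S5, C7 and C3 in that order around it, and C6-N9 is the one double bond of that ring. Each group stays on its carbon: C6 has the methylene group with its ester, C3 has the methoxy group, and C7 has the methyl group. C3 and C7 each keep one hydrogen, and both are drawn as stereocentres with a defined configuration. Sulfur is thus the ring neighbour of C7, and nitrogen the ring neighbour of C6.

How far a bond has come means the share that it has made of its change in Wiberg bond order between the path's two ends; energies are electronic, at B3LYP-D3(BJ)/def2-SVP, in the gas phase, counted from the complex of the two partners. 16.8 kcal/mol is the barrier, -31.7 kcal/mol the reaction energy. At the saddle point C6-C3 measures 2.14 Å (bond order 0.33) and S5-C7 measures 2.78 Å (bond order 0.26). The 410 steps of its class, computed alike, have a median of 27% for how far the two forming bonds have come at the saddle point, and eight of ten lie between 22% and 32%; here it is 31% on the mean: this step lies at the upper edge of that span, within a point of its end. Of these steps the half with a reaction energy of -33.6 kcal/mol or under has its saddle points at a median of 26%, the other half at 29%: in this class the bonds have come less far at the saddle points of the more downhill steps; this step is of the less downhill half. The 87 classes computed alike, cut in three by their median reaction energies: in the most downhill third (-107.9 kcal/mol to -31.5 kcal/mol) the classes' saddle points lie at a median of 27%, in the middle third at 39%, in the third at the uphill end (-9.5 kcal/mol to +39.7 kcal/mol) at 51%; this step's class, at -33.6 kcal/mol, is of the first third; for related steps textbooks know this direction, the more downhill the earlier the saddle point, as the Hammond postulate. In this step's class the bonds have come within 5 points of the class's median in eight of ten or more of the steps: so much to allow for on a next step of the class; less far the more downhill that next step is. B3LYP-D3(BJ)/def2-SVP puts this step's reaction energy too high: on the same geometries ωB97M-V/def2-TZVP gives -41.5 kcal/mol. At ωB97M-V/def2-TZVP the median reaction energy for this step's class would be about -44 kcal/mol in place of -33.6 kcal/mol.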